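`C[C:3](c1ccc(-c2ccc(N)cc2)s1)=[O:4].[RuH2:5]<-1<-2(<-[NH:1](CC[P]1(C)C)CC[P]2(C)C)<-[C-]#[O+]`

I begin with the organic partner, a ketone. Its carbonyl carbon C3 carries O4, a methyl group and a thiophene ring, and the far side of that ring holds an aminophenyl group. The drawing ties this ketone to the metal by no bond at all, and it stands as a separate molecule beside the ruthenium hydride complex. Here is the whole step, ketone and ruthenium hydride complex on the left: `C[C:3](c1ccc(-c2ccc(N)cc2)s1)=[O:4].[RuH2:5]<-1<-2(<-[NH:1](CC[P]1(C)C)CC[P]2(C)C)<-[C-]#[O+]>>C[C@@H:3](c1ccc(-c2ccc(N)cc2)s1)[O-:4].[RuH+:5]<-1<-2(<-[P](CC[NH:1]1CC[P]2(C)C)(C)C)<-[C-]#[O+]`.

What happens here is the shift of a hydride from a pincer complex of ruthenium to a carbonyl group, as far as the ion pair.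

I read the metal next. In the starting complex Ru5 holds carbon monoxide and an amine pincer with two dimethylphosphino arms. Ru5 also carries H5, the hydride, and N1 carries H1. The pincer closes two rings through Ru5, and N1 sits at the shared corner.

Both energies and geometries were taken from OrbMol v2, a neural network potential.

I look for the atoms that move. As drawn, C3-H5 forms, and Ru5-H5 breaks. In the final drawing, O4 carries a negative charge and Ru5 a positive one. C3 now holds four different groups, and the drawing gives it one fixed hand.

The drawing leaves me some questions. Do the partners sit apart at the start? How far has H5 travelled at the transition state? Does H1 move along with H5, or does it stay on N1? Does H5 lose all contact with Ru5? And what does the climb cost?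

I take the start first. At the start the two molecules lie together as a single complex. Bond lengths at the start and the end are left out, as too few were checked.

Now I go to the top of the path. C3-H5 is 1.62 Å in the transition state, and Ru5-H5 reads 1.77 Å in the transition structure. At the transition state O4···H1 stands at 1.72 Å, and N1-H1 is 1.04 Å at the transition state. At the transition state O4-C3 is 1.26 Å, and Ru5-N1 is 2.18 Å at the transition state. The angle Ru5-H5-C3 measures 149° at the transition state, and at the transition state the angle N1-H1-O4 comes to 165°.

I turn to the final form. At the end H1 is still on N1 and holds O4, and the two ions lie together as a pair. At the end H5 still bridges to Ru5, a contact that is not drawn.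

OrbMol v2 imitates ωB97M-V/def2-TZVPD, and a small network trained at that level on like steps corrected the electronic energies.

Electronic energies include no zero-point energy, while a hydrogen moves in this step.

Values are gas-phase electronic energy, measured from the starting form.

The path passes through a saddle point 8.5 kcal/mol above the start.

The barrier starts from a single conformer and arrangement of the partners, and a lower one is not ruled out.

Counted from the start, the final form is 4.3 kcal/mol higher.

The earlier and later steps of the cycle were not computed.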